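How high is the barrier for this step, `[c:9]12C(=O)NC[c:8]2c(c(C/C=C(\C)CCC(OC)=O)[c:2]([cH:4]1)[O:3][C:5]([CH:6]=[CH2:11])(C)C)O>>[C:2]1(C(C/C=C(/CCC(OC)=O)C)=C([C:8]2CNC([C:9]=2[C@H:4]1[CH2:11][CH:6]=[C:5](C)C)=O)O)=[O:3]`, and how long are C11-C4 and C5-O3 at its transition state?

On seeing these structures, the forecaster thought that one concerted move would make C11 attack the free ring carbon C4 as O3 parted from C5. In kind, the step is the Claisen rearrangement of an allyl aryl ether.

Let us read the drawing with care, since everything below rests on it. In the reactant, O3 joins the ring carbon C2 to C5. C5 carries two methyl groups and the vinyl unit made of C6 and C11. C4 is a ring carbon bearing hydrogen, and it stands between C2 and C9. In the product, C4 is bonded to C11 and keeps its hydrogen, O3 is a carbonyl oxygen on C2, C11-C6 has dropped to a single bond, and C6-C5 is a double bond. So C11-C4 forms and C5-O3 breaks.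

Take the height of the step as the forecaster did. The forecaster reasoned that the main cost would be the loss of the benzene ring, only partly repaid by the new carbonyl at C2. The two methyl groups on C5 should stabilise the partial positive and radical-like character at that carbon, and they should weaken its bond to oxygen, so the barrier should fall. The forecaster also expected the lactam carbonyl on C9 to make C4 somewhat more electrophilic.

Next, the two long bonds. The forecaster expected a dissociative transition state with both partial bonds stretched. The forecaster reasoned that the tertiary centre at C5 would favour early and extensive cleavage of C5-O3. The forecaster argued that bonding to an aromatic carbon would be slow to develop, so it expected C11-C4 to be long as well. It pictured an allyl-like fragment over an aryloxy-like fragment.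

Turn now to the calculation. Structures and energies rest on a neural network potential named OrbMol v2. The zero is the reactant-side minimum, with gas-phase electronic energy.

This step carries a 31.1 kcal/mol barrier. The blind guess of 31.0 kcal/mol for the barrier lies 0.1 kcal/mol under the calculated value. For the step as a whole, the calculation shows a 1.0 kcal/mol reaction energy, between the minima at either end. A single initial conformer underlies the barrier.

Now for the bonds themselves. GFN2-xTB supplied the bond orders, of Wiberg's kind. The saddle point has a bond order of 1.43 for O3-C2 at the transition state, a bond order of 1.20 for C2-C4 and a bond order of 1.25 for C4-C9. Around the ring and the allyl unit, the same structure shows a bond order of 1.48 for C9-C8, a bond order of 1.39 for C6-C5 and a bond order of 1.50 for C11-C6. For the two bonds you asked about, the saddle point has a bond order of 0.32 for C11-C4 and a bond order of 0.28 for C5-O3.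

Your question on lengths comes last, with the carbon-oxygen bond. The reactant has C5-O3 measuring 1.45 Å in the path's first minimum, and the saddle point has C5-O3 at 2.10 Å at the saddle point. The forecast of 2.40 Å for C5-O3 is 0.30 Å longer than the calculated value.

The new carbon-carbon bond remains. The product has C11-C4 at 1.57 Å at the product end, and the saddle point has C11-C4 measuring 2.19 Å in the transition structure. The guess of 2.45 Å for C11-C4 is 0.26 Å longer than the calculated value. The potential aims to copy ωB97M-V with def2-TZVPD. To match DFT on like steps, the energy of the saddle point was lowered by three tenths of a kcal/mol.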